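How high is the barrier for this step, and how close can a forecast from the structures alone come?

The forecaster could see the structures and the list of changing bonds, and it saw no number from the calculation. This is the reaction it had before it: `[NH+:8]1(CCCC1)[C@@]([O-:7])(c1c(c(no1)-c1ccc(cc1)OC)-c1ccc(cc1)Cl)OCC(F)(F)F.c1c[nH:1][c:6](cc1)=[O:2]>>FC(F)(F)CO[C@@]([OH:7])([N:8]1CCCC1)c1c(-c2ccc(cc2)Cl)c(no1)-c1ccc(cc1)OC.c1cc[c:6]([n:1]c1)[OH:2]`

Take the left side. The substrate carries O7 as a formally negative oxygen and N8 as a formally positive ring nitrogen. Both are bonded to one carbon, which also bears the trifluoroethoxy group and the isoxazole ring. N8 carries H8. In the pyridone, N1 carries H1, and O2 is the double-bonded oxygen on C6. Between the two sides, O7-H1 and H8-O2 form, N8-H8 and N1-H1 break, and O2-C6 becomes a single bond.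

The change drawn is a proton relay by way of 2-pyridone that turns a zwitterionic tetrahedral adduct into the neutral form.

Now follow the forecaster's argument. The forecaster reasoned that the charge-separated substrate was very unfavourable. It reasoned that the strongly basic alkoxide and the acidic ammonium would release a great deal of energy on neutralisation. The forecaster pictured the two molecules as tightly bound through short contacts. The forecaster expected the barrier to be mostly the cost of compressing those contacts and shifting the tautomer of the pyridone. It reasoned that the alkoxide was the stronger driving force. H1 should therefore move toward O7 and leave N1-H1 clearly stretched. That stretch should build a pyridinolate-like charge on O2, and this charge should then pull H8 from the ammonium. At the transition state H8 should sit nearer N8, with H8-O2 at the length of a strong contact.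

Let us turn to the calculation and take each number as its question comes up.

A neural network potential named OrbMol v2 provided both energies and geometries.

For the energies, barriers start from the starting minimum, as gas-phase electronic energy, save where noted; at the start of the path the molecules lie together as one complex.

Overall, the step has a -2.2 kcal/mol reaction energy between the path's two minima, where the products remain together as one complex. At this level, and from complex to complex, the step releases less energy than the forecaster expected from neutralisation. The climb comes out as a barrier of 4.2 kcal/mol. The blind forecast of 3.0 kcal/mol for the barrier lies 1.2 kcal/mol under the calculated value. The path was traced from one starting conformer.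

Next comes the pyridone's nitrogen. The reactant has an N1-H1 distance of 1.05 Å at the path's start, and the saddle point has N1-H1 of length 1.34 Å in the transition state. The forecast of 1.30 Å for N1-H1 is 0.04 Å shorter than the calculated value.

H1 has a second partner, O7. The transition state shows O7-H1 at 1.16 Å in the transition structure, and the product shows O7-H1 of length 0.99 Å at the product end of the path.

A second measure helps here, and the bond orders are of Wiberg's kind, taken from GFN2-xTB. For the two bonds at H1, the saddle point has a bond order of 0.50 for O7-H1 at the saddle and a bond order of 0.37 for N1-H1. For the two bonds at H8, it has a bond order of 0.69 for N8-H8 and a bond order of 0.20 for H8-O2. In the pyridone ring, it has a bond order of 1.37 for O2-C6.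

Finally, look at the lengths around H8. The reactant has N8-H8 measuring 1.04 Å at the reactant end, and the transition state has N8-H8 of length 1.10 Å at the saddle point. On the oxygen of the pyridone, the product has H8-O2 of length 1.00 Å at the path's end, and the transition state has an H8-O2 separation of 1.47 Å at the saddle. The guess of 1.50 Å for H8-O2 is 0.03 Å longer than the calculated value. The potential was built to copy ωB97M-V with def2-TZVPD. To match DFT on steps of this kind, the energy of the saddle point was lowered by three tenths of a kcal/mol.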